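`C[C@H](c1cccc(C(F)(F)F)c1)[CH:4]=[O+:5][BH3-:8]`

One bond has to be made and one broken: H8-C4 forms and B8-H8 breaks in this reaction, `C[C@H](c1cccc(C(F)(F)F)c1)[CH:4]=[O+:5][BH3-:8]>>C[C@H](c1cccc(C(F)(F)F)c1)[CH2:4][O:5][BH2:8]`. The step drawn here, read from left to right, is a hydride shift from boron to carbon in the Lewis adduct of a borane and a carbonyl compound.

The reactant is an aldehyde with a borane held on its oxygen. C4 is the aldehyde carbon: it carries one hydrogen of its own, is double-bonded to O5, and is joined to a carbon that bears a methyl group, a hydrogen and a benzene ring. That carbon is a stereocentre, drawn with one defined configuration. The ring has a trifluoromethyl group meta to the side chain. O5 carries a formal positive charge and has B8 as its second neighbour. B8 carries a formal negative charge and three hydrogens, of which H8 is the one that moves. In the step H8 passes from B8 to C4. C4-O5 drops to a single bond. The product is a neutral molecule with no formal charges. C4 now carries two hydrogens, the former H8 among them, and is a methylene carbon between O5 and the stereocentre. O5 has two single bonds, to C4 and B8. B8 has two hydrogens left and three neighbours in all.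

As its zero a barrier has the reactant at its lowest located minimum; one level serves throughout, B3LYP-D3(BJ)/def2-SVP, and the energies are electronic; every structure stays as optimised in the gas phase; a solvent model changes the energy alone. For this step the calculation gives a barrier of 15.1 kcal/mol in the gas phase and of 17.0 kcal/mol in a conductor-like polarizable continuum model of toluene: the change of medium shifts the barrier by +1.9 kcal/mol. Among the steps counted for the class, 257 in all, a median shift of +1.5 kcal/mol is found, and a span of +1.1 kcal/mol to +1.9 kcal/mol for eight of ten; this step is one of the counted; it lies at the upper edge of that span. Where a further step of this class comes in, its barrier in the gas phase plus 1.5 kcal/mol stands for the one in the conductor-like model of toluene; the margin on that is 0.4 kcal/mol, the span's greatest distance from the median; the margin tells how well the one medium's barrier can stand in for the other's, nothing on the continuum model's accuracy. On the present step 15.1 kcal/mol plus 1.5 kcal/mol comes out at 16.6 kcal/mol, beside 17.0 kcal/mol computed in the conductor-like model of toluene, a distance of 0.4 kcal/mol, inside the margin; the barrier in the gas phase, left as it is, lies 1.9 kcal/mol from the value computed in the conductor-like model of toluene.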